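`COC(=O)[CH:3]=[N+:6]=[N-:9].C[C:8](C)=[CH2:4]>>COC(=O)[C@@H:3]1[N:6]=[N:9][CH2:4][C:8]1(C)C`

`C[CH:3]=[N+:6]=[N-:9].C[C:8](C)=[CH2:4]>>C[C@@H:3]1[N:6]=[N:9][CH2:4][C:8]1(C)C`

As drawn, from left to right, either reaction is a 1,3-dipolar cycloaddition of a diazo compound to an alkene.

The single change between the two structures is the group on C3: the methoxycarbonyl member carries a methoxycarbonyl group there, and the methyl member carries a methyl group. C3 gains a bond in the reaction, and the varied group stands directly on this reacting atom. One reactant in each member is a diazo compound, a chain of C3, N6 and N9 with a formal positive charge on N6 and a formal negative charge on N9; C3 also bears one hydrogen. The other reactant is the same in both members: isobutene, whose double bond joins C8, bearing two methyl groups, to the methylene end C4. Two bonds form in each reaction, C3-C8 and N9-C4. No bond breaks as drawn. C3-N6 drops to a single bond, and C8-C4 drops to a single bond. Each product is a neutral five-membered ring running C3, N6, N9, C4, C8, with a double bond between the two nitrogen atoms. In this ring, C3 is a stereocentre that keeps its hydrogen and the varied group, C4 is a methylene carbon, and C8 keeps both methyl groups.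

For either member a barrier is the height above the separated molecules; every barrier below is an electronic energy at B3LYP-D3(BJ)/def2-SVP; the geometries come from the gas phase for both media; a gap is called only where it is larger than 1.0 kcal/mol.

In the gas phase the barrier is 17.1 kcal/mol for the methoxycarbonyl member and 14.9 kcal/mol for the methyl member; between the two lies a gap of 2.2 kcal/mol, the methyl member being the lower.

The methoxycarbonyl member's barrier stands at 18.1 kcal/mol and the methyl member's at 15.7 kcal/mol in a conductor-like polarizable continuum model of acetonitrile: the methyl member has the lower one, by 2.4 kcal/mol.

Set against the gas phase, the conductor-like model of acetonitrile moves the methoxycarbonyl member's barrier by +1.0 kcal/mol and the methyl member's by +0.8 kcal/mol; the methyl member's barrier less the methoxycarbonyl member's makes a gap of -2.2 kcal/mol before the change and of -2.4 kcal/mol after, a move of 0.2 kcal/mol.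

For the 120 pairs counted in this class, which 137 reactions make up, a gap moves by 0.5 kcal/mol in the median where a barrier moves by 0.8 kcal/mol (sizes alone), and by 1.1 kcal/mol or less in eight pairs of ten; where the gap is called in the gas phase, in 100 pairs, the order holds in the conductor-like model of acetonitrile in 95, turns in none and is too close to call in 5; this pair is among those counted.

When a further pair of the class is taken up, the estimate of the gap in the conductor-like model of acetonitrile is the gap in the gas phase, to within 1.1 kcal/mol in eight cases of ten; against a gap's 0.5 kcal/mol, a barrier's own median move is 0.8 kcal/mol: more, but not twice as much; none of these numbers says how accurate the continuum model is.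

For this pair the gap's move is 0.2 kcal/mol: within the 1.1 kcal/mol of eight in ten; and the order stands: the lower barrier is the methyl member's in the gas phase and in the conductor-like model of acetonitrile.

How often such an estimate holds was counted on some computed cases of the class; for further cases it may hold less often.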